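`N#Cc1ccc([N:8]=[N+:1]=[N-:6])cc1.C[C:9]1=[CH:7]C1`

Five atoms carry every change in this step: N8, N1 and N6 of the azide `N#Cc1ccc(N=[N+]=[N-])cc1`, and C9 and C7 of the cyclopropene `CC1=CC1`. At the saddle point these reacting atoms form a ring of five. What has to happen can be read from the labelled reaction, `N#Cc1ccc([N:8]=[N+:1]=[N-:6])cc1.C[C:9]1=[CH:7]C1>>C[C@:9]12C[C@H:7]1[N:6]=[N:1][N:8]2c1ccc(C#N)cc1`. N8, the nitrogen that bears the cyanophenyl group, meets C9, the ring carbon that bears the methyl group, and N8-C9 forms. N6, the terminal nitrogen of the azide, meets C7, the ring carbon with one hydrogen, and N6-C7 forms. C9-C7 drops to a single bond, and so does N8-N1. The product `C[C@]12C[C@H]1N=NN2c1ccc(C#N)cc1` keeps the three-membered carbon ring.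

So much for the drawing. What does the passage cost, and what is the cost counted from? A convention is needed before any energy can mean something: the level is B3LYP-D3(BJ)/def2-SVP in the gas phase and the energies are given in electronic energy, unless something else is named; a barrier is counted from the separated molecules. The saddle point and the minima on both sides were optimised at that level, and every other level named below is a single point on those structures. For the geometry's own level the calculation finds a barrier of 8.7 kcal/mol in electronic energy above the separated molecules at B3LYP-D3(BJ)/def2-SVP in the gas phase. And what is handed back once both bonds are closed? The answer is a reaction energy of -51.9 kcal/mol in electronic energy between the separate, relaxed molecules of the two sides at B3LYP-D3(BJ)/def2-SVP in the gas phase.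

How much of that barrier belongs to the level it was obtained at? Take the same method name with the other basis set. There the result is a barrier of 11.8 kcal/mol in electronic energy above the separated molecules at B3LYP-D3(BJ)/def2-TZVP//B3LYP-D3(BJ)/def2-SVP in the gas phase. As a difference, set against B3LYP-D3(BJ)/def2-SVP, B3LYP-D3(BJ)/def2-TZVP//B3LYP-D3(BJ)/def2-SVP raises the barrier, counted from the separated molecules, by 3.0 kcal/mol, both in electronic energy in the gas phase. The energy of reaction comes out as a reaction energy of -45.6 kcal/mol in electronic energy between the separate, relaxed molecules of the two sides at B3LYP-D3(BJ)/def2-TZVP//B3LYP-D3(BJ)/def2-SVP in the gas phase.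

What do the two remaining levels say of the same saddle point? One of them yields a barrier of 14.7 kcal/mol in electronic energy above the separated molecules at ωB97M-V/def2-TZVP//B3LYP-D3(BJ)/def2-SVP in the gas phase, and set against B3LYP-D3(BJ)/def2-SVP, ωB97M-V/def2-TZVP//B3LYP-D3(BJ)/def2-SVP raises the barrier, counted from the separated molecules, by 6.0 kcal/mol, both in electronic energy in the gas phase. Its companion value is a reaction energy of -54.9 kcal/mol in electronic energy between the separate, relaxed molecules of the two sides at ωB97M-V/def2-TZVP//B3LYP-D3(BJ)/def2-SVP in the gas phase. For the other, the computed value is a barrier of 16.2 kcal/mol in electronic energy above the separated molecules at ωB97X-D/def2-TZVP//B3LYP-D3(BJ)/def2-SVP in the gas phase, beside a reaction energy of -52.6 kcal/mol in electronic energy between the separate, relaxed molecules of the two sides at ωB97X-D/def2-TZVP//B3LYP-D3(BJ)/def2-SVP in the gas phase. Against the starting point, set against B3LYP-D3(BJ)/def2-SVP, ωB97X-D/def2-TZVP//B3LYP-D3(BJ)/def2-SVP raises the barrier, counted from the separated molecules, by 7.5 kcal/mol, both in electronic energy in the gas phase.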